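Exam question: what happens, bond by bond, in the step `COC(C[N+:3]([B-:6](F)(F)[CH2:2][CH:5]=[CH2:9])=[CH2:4])OC>>COC(C[N:3]([B:6](F)F)[CH2:4][CH2:9][CH:5]=[CH2:2])OC`, and how high is its barrier?

The ring of atoms in which the bonds change has six members: B6, N3, C4, C9, C5, C2 and back to B6. The step drawn here, read from left to right, is a transfer of the allyl group from boron to the imine carbon within the adduct of an allylborane with an imine, over a ring of six, giving an aminoborane. In the reactant B6 carries two fluorines and a formal negative charge, and N3 carries a formal positive charge. The chain on N3 stands outside the ring and ends in a carbon with two methoxy groups. C4 is a methylene end joined to N3 by a double bond, C5 and C9 are joined by a double bond, and C2 is the allyl carbon bonded to boron. The drawn structures ask for two essential changes: C9-C4 forms and C2-B6 breaks. Around the ring, C5-C2 rises to a double bond, while C9-C5 and N3-C4 each drop to a single bond.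

That leaves three questions. Does an intermediate separate the making of the new bond from the loss of the old one? How far has each bond come at the saddle point? Does the charge on the two carbons being joined change on the way there?

The path has a single stage, and along the path C9-C4 and C2-B6 change together. The six ring atoms lie in a boat at the saddle point, which has a single imaginary frequency of 440i cm-1. The optimised structure there has 2.13 Å for C9-C4 and 1.89 Å for C2-B6 at the transition state. The breaking bond starts from a C2-B6 distance of 1.63 Å at the reactant end of the path, and the forming bond ends at a C9-C4 distance of 1.54 Å at the product end of the path.

Charges are IAO charges and bond orders are Wiberg bond orders in the IAO basis. C9-C4 stands at 43% of its change in bond order at the transition state, and C2-B6 stands at 38% of its change in bond order. On average the two forming and breaking bonds stand at 41% of their change in bond order, and this is a central transition state. Within the allyl unit the saddle point shows a bond order of 1.35 for C5-C2 at the transition state and a bond order of 1.47 for C9-C5. On the other side of the ring it shows a bond order of 1.39 for N3-C4 and a bond order of 0.89 for B6-N3.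

Now the charges on the two carbons. The calculation places a charge of -0.04 e on C4 at the reactant end of the path and then a charge of -0.10 e on C4 at the transition state. For the alkene end it has a charge of -0.32 e on C9 at the reactant end of the path and then a charge of -0.32 e on C9 at the transition state.

How high is the climb, and where does the step end? Here the level is B3LYP-D3(BJ)/def2-SVP in the gas phase, energies are told in electronic energy and a barrier is measured from the minimum at the reactant end of the path, save where something else is named. Level after level on the same structures (the saddle point and the minima on both sides, from B3LYP-D3(BJ)/def2-SVP), the barrier in electronic energy above the minimum at the reactant end of the path in the gas phase reads 10.9 kcal/mol at B3LYP-D3(BJ)/def2-SVP, 12.4 kcal/mol at B3LYP-D3(BJ)/def2-TZVP, 10.2 kcal/mol at PBE0-D3(BJ)/def2-TZVP and 15.3 kcal/mol at ωB97M-V/def2-TZVP. The step ends with a reaction energy of -24.7 kcal/mol at B3LYP-D3(BJ)/def2-SVP in the gas phase, in electronic energy, between the minima at the two ends of the path.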